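The bonds to be made and broken, named by their atom labels, are read from this drawing: `C[C:2](/[CH:1]=[C:3](/c1ccc(C#N)cc1)[CH:6]=[CH2:4])=[C:9]=O>>C[C:2]1=[CH:1][C:3](c2ccc(C#N)cc2)=[CH:6][CH2:4][C:9]1=O`. As drawn, from left to right, this step is a six-electron ring closure of a dienylketene to a cyclohexa-2,4-dienone. C9-C4 is the one bond that has to be made. The left side, `[CH2:4]=[CH:6]/[C:3](=[CH:1]\[C:2](C)=[C:9]=O)c1ccc(C#N)cc1`, is an open chain. C9 is the ketene carbon, double-bonded to its oxygen and to C2. C2 carries a methyl group and is singly bonded to C1, which bears one hydrogen and is double-bonded to C3. C3 carries a phenyl ring with a cyano group at its para position, and it is singly bonded to C6. C6 bears one hydrogen and is double-bonded to C4, the methylene end of the chain. The right side, `C[C:2]1=[CH:1][C:3](c2ccc(C#N)cc2)=[CH:6][CH2:4][C:9]1=O`, is a six-membered carbon ring, closed by the new bond between the methylene carbon C4 and the carbonyl carbon C9. No bond breaks outright on the way from one drawing to the other; the double bonds change places instead. C9-C2 drops to a single bond, C1-C3 drops to a single bond and C6-C4 drops to a single bond. C2-C1 rises to a double bond and C3-C6 rises to a double bond. C4 is now a ring methylene carbon bonded to C6 and C9. C9 is now a ring ketone carbon bonded to its oxygen, C2 and C4. Each reaction energy is taken between the minima at the two ends of the path; only the level of the energy changes: the geometries are those of B3LYP-D3(BJ)/def2-SVP; all energies are electronic energies in the gas phase. At M06-2X/def2-TZVP this step's reaction energy is -30.9 kcal/mol; at ωB97M-V/def2-TZVP it is -33.0 kcal/mol; the shift is -2.1 kcal/mol. In this class, with 67 steps counted, the same change of level shifts the reaction energy by -2.0 kcal/mol in the median, by -2.4 kcal/mol to -1.8 kcal/mol in eight of ten; this step, one of those counted, lies inside that span. For a further step of this class, the class's rule gives its reaction energy at ωB97M-V/def2-TZVP as the one at M06-2X/def2-TZVP less 2.0 kcal/mol, give or take 0.4 kcal/mol, as far as that span reaches from the median; the margin is on the shift between the two levels alone, not on how accurate either level is. Applied to this step, the rule turns -30.9 kcal/mol into -32.9 kcal/mol (less 2.0 kcal/mol), where ωB97M-V/def2-TZVP gives -33.0 kcal/mol, 0.1 kcal/mol away, inside the margin.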